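Picture yourself with nothing but the drawing, `CCOC(=O)[C:4]([S:2][CH2:1][CH:5]=[CH2:3])=[CH2:8]>>CCOC(=O)[C:4](=[S:2])[CH2:8][CH2:3][CH:5]=[CH2:1]`. The forecaster thought at once of a shift of the allyl group from sulfur to carbon in one move. The atoms S2, C1, C5, C3, C8 and C4 lie in a chain that can curl round on itself, and an ester group stands on C4. What has to happen? C8-C3 forms. S2-C1 breaks. C4-S2 rises to a double bond and so does C1-C5, while C8-C4 drops to a single bond and C5-C3 does too.

How did the reasoning go from there? The forecaster reasoned that sulfur is large and soft and that its link to the allyl carbon is long and weak. It expected the breaking bond to be long at the saddle point for that reason, and it expected the height of the climb to stay below that of the oxygen analogue. The forecaster argued that the ester group would steady the sulfur-bearing fragment as its double bond is used up, and that this should take the climb down a little further. A delocalised ring of reacting atoms was weighed by the forecaster against a reaction energy that it expected to be slightly on the product's side. Both changing bonds should stand about midway, the forecaster concluded, so the saddle point would sit centrally.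

Now to the optimised structure. The reacting atoms form a ring of six in a chair, and the path has a single stage. Where is the new carbon-carbon contact? The saddle point has C8-C3 measuring 2.04 Å at the transition state, on its way to C8-C3 measuring 1.56 Å at the product end of the path. On this distance, the blind forecast of 2.30 Å for C8-C3 at the transition state was 0.26 Å too long. The sulfur bond starts with S2-C1 measuring 1.85 Å at the reactant end of the path, and the stretch takes it to S2-C1 measuring 2.25 Å at the transition state. The forecast of 2.48 Å for S2-C1 was 0.23 Å too long.

How far along are the bonds? A word on the bookkeeping: the bond orders are of Wiberg's kind, in the IAO basis and the charges are IAO charges, at B3LYP-D3(BJ)/def2-SVP. By that count C8-C3 stands at 50% of its change in bond order at the transition state, and S2-C1 stands at 46% of its change in bond order. You also find a synchronicity of 0.96 at the transition state. As to where the saddle point lies, the blind forecast that the transition state would be central holds: the saddle point is central.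

That leaves the height. The convention comes in here: unless something else is named, an energy here is an electronic energy at ωB97M-V/def2-TZVP on geometries from B3LYP-D3(BJ)/def2-SVP in the gas phase, and a barrier is counted from the reactant at its lowest located minimum. The two sides of the reaction are linked by a -0.2 kcal/mol reaction energy in electronic energy between the separate, relaxed molecules of the two sides at ωB97M-V/def2-TZVP//B3LYP-D3(BJ)/def2-SVP in the gas phase. How high is the climb between them? The calculation gives a barrier in electronic energy above the reactant at its lowest located minimum at ωB97M-V/def2-TZVP//B3LYP-D3(BJ)/def2-SVP in the gas phase that comes to 23.4 kcal/mol. For the barrier, then, the blind forecast of 25.0 kcal/mol for the barrier in electronic energy above the reactant at its lowest located minimum at ωB97M-V/def2-TZVP//B3LYP-D3(BJ)/def2-SVP in the gas phase was 1.6 kcal/mol too high, which counts as a hit.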